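`CC(C)(C)[C:6](=[CH2:4])[CH2:5][Se@@:1](C)=[O:3]>>CC(C)(C)[C:6]([CH2:4][O:3][Se:1]C)=[CH2:5]`

`C[Se@@:1]([CH2:5][C:6](c1ncco1)=[CH2:4])=[O:3]>>C[Se:1][O:3][CH2:4][C:6](c1ncco1)=[CH2:5]`

The pair shown is made of two reactions of a single class: each time, from left to right as drawn, a [2,3]-sigmatropic rearrangement of an allylic sulfoxide or selenoxide (the Mislow-Evans type).

The tert-butyl member and the oxazol-2-yl member share one core: selenium Se1 carrying a methyl group and oxygen O3, joined to a three-carbon allyl chain at C5, with C6 in the middle and C4 at the other end. On the left-hand side of each reaction stands the selenoxide: Se1 is double-bonded to O3, C5 is bonded to Se1, and C4 is the methylene end of the double bond to C6. On the right-hand side stands its isomer: the chain holds O3 on C4, O3 holds Se1, and C5 is the methylene end. The right-hand side has one bond that the left-hand side lacks, the new bond C4-O3. C5-Se1 is lost. C4-C6 drops to a single bond, C6-C5 rises to a double bond, and Se1-O3 drops to a single bond.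

The one group changed from member to member stands on C6: a tert-butyl group in the tert-butyl member, and in the oxazol-2-yl member an oxazol-2-yl ring, bonded through the ring carbon between its nitrogen and its oxygen. The group is attached to C6 on both sides, so it sits directly on an atom whose bonds change, flanked by C4 and C5. Se1 and O3 are bonded to C6 on neither side.

Two reaction energies within 1.0 kcal/mol of each other are too close to call; otherwise the more negative one is named as the lower; the four reaction energies are electronic energies, computed at B3LYP-D3(BJ)/def2-SVP; the same structures, those optimised in the gas phase, are used in both media; either member's reaction energy is a difference between the reactant and the product, each at its lowest located minimum: right-hand side less left-hand side.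

Taken in the gas phase, the reaction energy is -18.6 kcal/mol in the tert-butyl member's case and -16.6 kcal/mol in the oxazol-2-yl member's; the tert-butyl member's reaction energy is the lower of the two, by 2.0 kcal/mol.

In a conductor-like polarizable continuum model of acetonitrile the reaction energy of the tert-butyl member is -13.3 kcal/mol and that of the oxazol-2-yl member -12.5 kcal/mol, 0.8 kcal/mol from each other: no lower member is named.

Run the oxazol-2-yl member's reaction forwards and the tert-butyl member's backwards, on paper: the energy of that exchange is the oxazol-2-yl member's reaction energy less the tert-butyl member's.

Between the gas phase and the conductor-like model of acetonitrile the shifts in reaction energy are +5.3 kcal/mol for the tert-butyl member, +4.1 kcal/mol for the oxazol-2-yl member; with its sign, the difference is +2.0 kcal/mol before and +0.8 kcal/mol after the change, 1.2 kcal/mol apart.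

For 66 counted pairs from 59 reactions of the class, 0.5 kcal/mol is the median size of a difference's change, 4.7 kcal/mol that of a reaction energy's shift; in eight pairs out of ten the change is 1.0 kcal/mol or less; a lower member can be named in the gas phase in 39 pairs: in the conductor-like model of acetonitrile the same member is lower in 26, the other in none, and the call is too close in 13; this pair is one of the pairs counted for the class.

If a pair is a new one of this class, the difference in the gas phase is kept as the estimate in the conductor-like model of acetonitrile, with 1.0 kcal/mol either way covering eight cases out of ten; the lower member stays the lower in 26 of 39 pairs that can be ranked; a difference changes by 0.5 kcal/mol in the median, a reaction energy on its own shifts by 4.7 kcal/mol: at least twice as much; agreement between the two settings is counted; the accuracy of the continuum model is a separate matter.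

Held against that rule, this pair's difference changes by 1.2 kcal/mol, outside the rule's 1.0 kcal/mol; the ranking that can be given in the gas phase, with the tert-butyl member lower, is too close to call in the conductor-like model of acetonitrile.

How often such an estimate holds was counted on some computed cases of the class; for further cases it may hold less often.

With the geometries unchanged, a better level, ωB97M-V/def2-TZVP, gives gas-phase reaction energies of -15.6 kcal/mol for the tert-butyl member and -12.0 kcal/mol for the oxazol-2-yl member. In acetonitrile, by the same solvent shifts as above, they become -10.3 kcal/mol for the tert-butyl member and -7.9 kcal/mol for the oxazol-2-yl member, so there the tert-butyl member has the lower reaction energy.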